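`C=C/[CH:5]=[CH:4]\[CH:6]=[CH:7]/[CH2:9]C1CCC1>>C=C[CH2:5]/[CH:4]=[CH:6]\[CH:7]=[CH:9]\C1CCC1`

`C=C/[CH:5]=[CH:4]\[CH:6]=[CH:7]/[CH2:9]c1ccccn1>>C=C[CH2:5]/[CH:4]=[CH:6]\[CH:7]=[CH:9]\c1ccccn1`

The two reactions drawn here belong to one class: read from left to right, each is a [1,5]-sigmatropic hydrogen shift.

Same in both: an open chain of seven carbons with three double bonds in a row, each separated from the next by one single bond. Going along the chain: a terminal methylene, its vinyl partner, then C5, C4, C6, C7 and finally C9, a methylene carbon whose hydrogens include H9. For the cyclobutyl member and the 2-pyridyl member alike, H9-C9 breaks and H9-C5 forms. H9 thus moves between the two ends of the five-carbon stretch C9, C7, C6, C4, C5. Along that stretch, C9-C7 and C6-C4 each rise to a double bond, while C7-C6 and C4-C5 each drop to a single bond. One group differs, and it sits directly on C9, an atom that loses a bond. The cyclobutyl member carries a saturated four-membered carbon ring there, attached through a ring carbon. The 2-pyridyl member carries a six-membered ring containing one nitrogen, attached through the ring carbon next to that nitrogen. Each product still has three double bonds, but C5 is now a methylene separating the vinyl group from the other two, and the group stands at the far end, on doubly bonded C9.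

No lower barrier is named where the two lie within 1.0 kcal/mol; both members' barriers are counted from the reactant at its lowest located minimum; both media use one set of geometries, optimised in the gas phase; the barriers are given in electronic energy, all of them at B3LYP-D3(BJ)/def2-SVP.

For the cyclobutyl member the barrier in the gas phase is 39.7 kcal/mol, for the 2-pyridyl member it is 36.6 kcal/mol; between the two lies a gap of 3.1 kcal/mol, the 2-pyridyl member being the lower.

In a conductor-like polarizable continuum model of toluene the calculation gives 40.2 kcal/mol for the cyclobutyl member and 36.8 kcal/mol for the 2-pyridyl member; the 2-pyridyl member's is the lower by 3.4 kcal/mol.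

The cyclobutyl member's barrier moves by +0.5 kcal/mol from the gas phase to the conductor-like model of toluene, the 2-pyridyl member's by +0.2 kcal/mol; taken as the 2-pyridyl member's barrier less the cyclobutyl member's, the gap is -3.1 kcal/mol in the gas phase and -3.4 kcal/mol in the conductor-like model of toluene, a move of 0.3 kcal/mol.

Over 243 counted pairs, made of 139 reactions of this class, the median size of a barrier's move is 0.3 kcal/mol, that of a gap's move 0.1 kcal/mol; 0.2 kcal/mol or less is the move of eight gaps in ten; of the 113 pairs whose gap is called in the gas phase, the order in the conductor-like model of toluene is the same in 109, the reverse in none and too close to call in 4; the class's count takes in this pair too.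

With a further pair of the class in view, take the gap in the gas phase as the estimate of the gap in the conductor-like model of toluene, usually to within 0.2 kcal/mol; a single barrier is another matter: its median move, 0.3 kcal/mol, is at least twice the gap's, 0.1 kcal/mol; these numbers leave aside how near the continuum model comes to the truth.

This pair's gap moves by 0.3 kcal/mol, beyond the allowance of 0.2 kcal/mol; the order of the two holds, with the 2-pyridyl member the lower in the gas phase as in the conductor-like model of toluene.

How often such an estimate holds was counted on some computed cases of the class; for further cases it may hold less often.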